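I start at the reactant, with every bond still as drawn. The structure is `C[C:5](C)(O)[CH:1]1[C-:4]=[NH+:7]C=[CH:6]1`. I see a five-membered ring. C1 is a ring carbon that carries one hydrogen and the side group. The side group hangs on C5, which bears two methyl groups and a hydroxyl group. Next to C1 in the ring stands C4, drawn with a negative formal charge. C4 is double-bonded to N7, which carries a hydrogen and a positive formal charge. On the other side of C1 stands C6, part of a carbon-carbon double bond.

Now the product, `C[C:5](C)(O)[c:4]1[nH:7]c[cH:6][cH:1]1`. The ring atoms are the same. The side group has moved. C5 is now attached to C4, the carbon next to N7. I write down what must happen. C5-C1 breaks. C5-C4 forms. C1 and C4 are neighbours, so C5, C1 and C4 make a ring of three atoms while the group moves across. The formal charges on C4 and N7 are gone in the product drawing.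

My questions are these. Where along the path does the transition state lie? How long are the two bonds to C5 there? Which of the two has come further at that point? How high is the barrier? Where do the atoms stand at the product end?

I need two conventions in place. On the bonds, by bond order is meant the Wiberg bond order in the IAO basis. On the numbers in kcal/mol, energies are given in electronic energy at B3LYP-D3(BJ)/def2-SVP in the gas phase, unless something else is named, and a barrier is counted from the minimum at the reactant end of the path.

I go to the top of the path and look at C5 between its two ring carbons. The calculation gives that the transition state lies at 45% of the stretch of the path in which the bonds change. I want both distances from C5 at this spot, and both bond orders. According to the calculation, at 45% of the stretch of the path in which the bonds change the electronic energy at B3LYP-D3(BJ)/def2-SVP in the gas phase is 28.6 kcal/mol above the minimum at the reactant end of the path, with C5-C4 at 2.25 Å (bond order 0.29), C5-C1 at 2.20 Å (0.37).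

That settles the geometry at the top. Now the comparison of the two bonds there. In the calculation, at the transition state, C5-C1 is further along than C5-C4. I also ask how the transition state is placed by the progress of the bonds. The calculation finds that judged by how far the bond changes have come, the transition state is central.

Next I ask about the shape of the path. Is there a stop on the way across? The calculation says that the path has a single stage.

Now the height. For the migration of the side group the calculation gives a 28.6 kcal/mol barrier in electronic energy above the minimum at the reactant end of the path at B3LYP-D3(BJ)/def2-SVP in the gas phase. A second treatment on the same geometry gives a 32.8 kcal/mol barrier in electronic energy above the minimum at the reactant end of the path at ωB97M-V/def2-TZVP//B3LYP-D3(BJ)/def2-SVP in the gas phase.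

I move on to the product end. What I look at here is C5 again. How long is its bond to C4, what remains between C5 and C1, and where is the energy relative to the start? The calculation gives that at 98% of the stretch of the path in which the bonds change the electronic energy at B3LYP-D3(BJ)/def2-SVP in the gas phase is -9.8 kcal/mol above the minimum at the reactant end of the path, with C5-C4 at 1.64 Å (bond order 0.90), C5-C1 at 2.39 Å (0.03).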